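What is the barrier of the step below, and how does its value depend on the kind of energy, the level of theory and the surrounding medium?

In `C=CC[N:3]=[N+:4]=[N-:5].C/[CH:8]=[CH:9]/C>>C=CC[N:3]1[N:4]=[N:5][C@@H:9](C)[C@@H:8]1C`, an allyl group sits on N3, one end of the azide; N5, the other end, carries no substituent, and C8 and C9 each bear one methyl group and one hydrogen. The step drawn here, read from left to right, is a 1,3-dipolar cycloaddition of an azide to an alkene. N3-C8 and N5-C9 are the two new bonds. C8-C9 drops to a single bond, and N3-N4 drops to a single bond. The product is a five-membered ring of three nitrogens and two carbons.

The forecaster reasoned that both partners were rather unactivated. It reasoned that the allyl group would do little to polarize the azide. The barrier should then be governed mostly by the energy needed to bend the azide and to distort the alkene. The forecaster expected a clearly exothermic step. Two pi bonds would be traded for two new carbon-nitrogen sigma bonds. The lost stabilization of the azide would be partly repaid by the new ring.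

What follows is electronic energy at ωB97M-V/def2-TZVP on geometries from B3LYP-D3(BJ)/def2-SVP in the gas phase, with each barrier counted from the separated molecules, wherever nothing else is named. The calculation arrives at a barrier of 21.3 kcal/mol in electronic energy above the separated molecules at ωB97M-V/def2-TZVP//B3LYP-D3(BJ)/def2-SVP in the gas phase. The blind forecast of 23.0 kcal/mol for the barrier in electronic energy above the separated molecules at ωB97M-V/def2-TZVP//B3LYP-D3(BJ)/def2-SVP in the gas phase proved 1.7 kcal/mol too high, which counts as a hit.

The first term to bring in is the vibrational one: with zero-point energy counted, the step has a barrier of 22.5 kcal/mol in electronic energy with zero-point energy above the separated molecules at ωB97M-V/def2-TZVP//B3LYP-D3(BJ)/def2-SVP in the gas phase. The enthalpy of activation is the difference in enthalpy between the saddle point and the separated molecules, with zero-point and thermal vibrational energy included for both. For this step, enthalpy gives a barrier of 21.8 kcal/mol in enthalpy above the separated molecules at ωB97M-V/def2-TZVP//B3LYP-D3(BJ)/def2-SVP in the gas phase. Free energy brings a barrier of 34.9 kcal/mol in free energy (harmonic, 1 atm) above the separated molecules at ωB97M-V/def2-TZVP//B3LYP-D3(BJ)/def2-SVP in the gas phase. A separate treatment of the low modes yields a barrier of 35.2 kcal/mol in free energy (low modes after Grimme, 1 atm) above the separated molecules at ωB97M-V/def2-TZVP//B3LYP-D3(BJ)/def2-SVP in the gas phase. Changing the standard state gives a barrier of 33.0 kcal/mol in free energy (harmonic, 1 M) above the separated molecules at ωB97M-V/def2-TZVP//B3LYP-D3(BJ)/def2-SVP in the gas phase and a barrier of 33.3 kcal/mol in free energy (low modes after Grimme, 1 M) above the separated molecules at ωB97M-V/def2-TZVP//B3LYP-D3(BJ)/def2-SVP in the gas phase.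

The structures can stay fixed while the method changes: one set of structures, the saddle point and the minima on both sides as optimised at B3LYP-D3(BJ)/def2-SVP, gives a barrier in electronic energy above the separated molecules in the gas phase of 14.4 kcal/mol at B3LYP-D3(BJ)/def2-SVP, 21.7 kcal/mol at B3LYP/6-31G(d), 23.6 kcal/mol at M06-2X/def2-TZVP and 21.3 kcal/mol at ωB97M-V/def2-TZVP. Taking the first of these as reference, going from B3LYP-D3(BJ)/def2-SVP to B3LYP/6-31G(d)//B3LYP-D3(BJ)/def2-SVP, in electronic energy in the gas phase, raises the barrier, counted from the separated molecules, by 7.3 kcal/mol. In the same comparison, going from B3LYP-D3(BJ)/def2-SVP to M06-2X/def2-TZVP//B3LYP-D3(BJ)/def2-SVP, in electronic energy in the gas phase, raises the barrier, counted from the separated molecules, by 9.2 kcal/mol.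

Continuum media come last: going from the gas phase to a conductor-like polarizable continuum model of acetonitrile at B3LYP-D3(BJ)/def2-SVP, in electronic energy, moves the barrier, counted from the separated molecules, by 0.9 kcal/mol: the two values count as about the same, and going from the gas phase to the SMD (solvation model based on density) continuum model of acetonitrile at B3LYP-D3(BJ)/def2-SVP, in electronic energy, moves the barrier, counted from the separated molecules, by 0.5 kcal/mol: the two values count as about the same. For the second medium, going from the gas phase to a conductor-like polarizable continuum model of toluene at B3LYP-D3(BJ)/def2-SVP, in electronic energy, moves the barrier, counted from the separated molecules, by 0.6 kcal/mol: the two values count as about the same, and going from the gas phase to the SMD (solvation model based on density) continuum model of toluene at B3LYP-D3(BJ)/def2-SVP, in electronic energy, moves the barrier, counted from the separated molecules, by 0.7 kcal/mol: the two values count as about the same.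

The step leads on to the triazoline ring. The path has a reaction energy that comes to -28.9 kcal/mol in electronic energy between the minima at the two ends of the path at ωB97M-V/def2-TZVP//B3LYP-D3(BJ)/def2-SVP in the gas phase. The same path shows a reaction energy that comes to -24.3 kcal/mol in electronic energy between the minima at the two ends of the path at B3LYP-D3(BJ)/def2-SVP in the gas phase. The calculation also yields a reaction energy that comes to -32.8 kcal/mol in electronic energy between the separate, relaxed molecules of the two sides at ωB97M-V/def2-TZVP//B3LYP-D3(BJ)/def2-SVP in the gas phase. The blind forecast of -28.0 kcal/mol for the reaction energy in electronic energy between the separate, relaxed molecules of the two sides at ωB97M-V/def2-TZVP//B3LYP-D3(BJ)/def2-SVP in the gas phase proved 4.8 kcal/mol too high.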